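`CC(=O)/[CH:3]=[N+:7](\C)[CH2-:8].C/[CH:5]=[CH:1]/C`

Two bonds have to be made, C3-C5 and C8-C1, and none is drawn as breaking. The step in full is `CC(=O)/[CH:3]=[N+:7](\C)[CH2-:8].C/[CH:5]=[CH:1]/C>>CC(=O)[C@@H:3]1[N:7](C)[CH2:8][C@H:1](C)[C@H:5]1C`.

The step drawn here, read from left to right, is a 1,3-dipolar cycloaddition of an azomethine ylide to an alkene.

The azomethine ylide `CC(=O)/[CH:3]=[N+:7](\C)[CH2-:8]` is built on a chain of three atoms: C3, N7 and C8. N7 carries a methyl group and a formal positive charge, and it is drawn doubly bonded to C3. C8 is a methylene end with a formal negative charge. C3 bears one hydrogen and the acetyl group. The alkene `C/[CH:5]=[CH:1]/C` has one methyl group and one hydrogen on each of C5 and C1, and its two methyl groups are drawn on opposite sides of the double bond. C5-C1 drops to a single bond in the drawn product, and so does C3-N7.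

C3 is joined to C5 and C8 to C1, so the two ends of the chain close onto the two alkene carbons. The product `CC(=O)[C@H]1[C@H](C)[C@@H](C)CN1C` contains a five-membered ring of four carbons and one nitrogen. That ring carries the acetyl group, two methyl groups on neighbouring ring carbons and a methyl group on nitrogen. Three of its ring carbons are stereocentres as drawn, and the fourth is a methylene group. Formal charges are gone from the drawing at this end.

What the structures leave open is how the energy runs along the path. For all that comes, here the level is B3LYP-D3(BJ)/def2-SVP in the gas phase, energies are told in electronic energy and a barrier is measured from the complex of the two partners, save where something else is named. For the bonds, by bond order is meant the Wiberg bond order in the IAO basis.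

The atoms to watch are C3 and C5, C8 and C1. Once 2% of the stretch of the path in which the bonds change lies behind, the electronic energy at B3LYP-D3(BJ)/def2-SVP in the gas phase has come to 2.8 kcal/mol above the complex of the two partners; C3-C5 measures 2.83 Å (bond order 0.05), C8-C1 measures 2.75 Å (0.06).

Where does the transition state lie? The transition state lies at 38% of the stretch of the path in which the bonds change.

How high does the saddle point stand? The calculation finds an 8.6 kcal/mol barrier in electronic energy above the complex of the two partners at B3LYP-D3(BJ)/def2-SVP in the gas phase. Beside it stands an 11.4 kcal/mol barrier in electronic energy above the complex of the two partners at ωB97M-V/def2-TZVP//B3LYP-D3(BJ)/def2-SVP in the gas phase.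

How far have the bond changes come at this saddle point? Judged by how far the bond changes have come at the transition state, 30% on average (under 40% early, over 60% late), the transition state is early; the per cent of the stretch says where it lies on the way, which is another measure.

In shape the transition state is s-cis: the non-reacting carbonyl group on C3 has its oxygen on the same side of its bond to C3 as the double bond C3-N7. Along the path the bonds change in one stage.

Beyond the transition state the atoms to look at are again C3 and C5, C8 and C1. Once 74% of the stretch of the path in which the bonds change lies behind, the electronic energy at B3LYP-D3(BJ)/def2-SVP in the gas phase has come to 11.4 kcal/mol below the complex of the two partners; C3-C5 measures 2.14 Å (bond order 0.64), C8-C1 measures 1.67 Å (0.89).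

At 74% of that stretch the path is not yet at its end: the energy there lies 30.0 kcal/mol above the minimum at the product end of the path. The calculation gives a reaction energy that comes to -41.4 kcal/mol in electronic energy between the minima at the two ends of the path at B3LYP-D3(BJ)/def2-SVP in the gas phase. This step's reaction energy is better taken from ωB97M-V/def2-TZVP, which on the same geometries gives -50.8 kcal/mol.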